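In `Brc1ccc(/[CH:3]=[S+:4]/[O-:7])cc1.C[C:8]#[C:9]Br>>C[C:8]1=[C:9](Br)[C@H:3](c2ccc(Br)cc2)[S:4][O:7]1`, two bonds have to be made, C3-C9 and O7-C8, and no bond breaks outright: C3-S4 drops to a single bond, and C9-C8 goes from a triple bond to a double bond. One reactant, `[O-:7]/[S+:4]=[CH:3]/c1ccc(Br)cc1`, is a chain of carbon, sulfur and oxygen: C3 is doubly bonded to S4, and S4 is singly bonded to O7. As drawn, S4 carries a formal positive charge and O7 a formal negative charge. C3 bears one hydrogen and a para-bromophenyl group, and that aryl group stands trans to O7 across the carbon-sulfur double bond. The bromine of the aryl ring lies outside the reacting atoms, para to C3. The other reactant, `C[C:8]#[C:9]Br`, is an alkyne with two different ends: C8 carries a methyl group and C9 carries a bromine atom, and neither alkyne carbon bears a hydrogen. The pairing as drawn puts the aryl-bearing carbon beside the bromine-bearing alkyne carbon, and the oxygen beside the methyl-bearing alkyne carbon. At the transition state, C3, S4, O7, C8 and C9 form a ring of five atoms. The product, `C[C:8]1=[C:9](Br)[C@H:3](c2ccc(Br)cc2)[S:4][O:7]1`, is a five-membered ring of three carbons, one sulfur and one oxygen. Going round it, one passes C3, S4, O7, C8 and C9 and returns to C3. The methyl group stays on C8, and the bromine atom stays on C9, so both groups end up on the ring's carbon-carbon double bond. S4 is bonded to C3 and O7 alone and carries no formal charge, and O7 links S4 to C8. C3 is now a saturated ring carbon with its hydrogen and its para-bromophenyl group, and it is the one stereocentre of the product, drawn as a single enantiomer.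

39 reactions that we have computed ourselves make up a card of this reaction's class: each, as drawn, a 1,3-dipolar cycloaddition of a sulfine (a thiocarbonyl oxide) to an alkyne, each with a path that joins its two ends; all of them pair a thiocarbonyl S-oxide with a disubstituted alkyne, and vary in the group trans to the oxygen on the thiocarbonyl S-oxide's hydrogen-bearing carbon and in the group on the triple bond across from the methyl group; this reaction, of which the same holds, is not among them. A barrier counts from the separated molecules; all energies are electronic, at ωB97M-V/def2-TZVP//B3LYP-D3(BJ)/def2-SVP in the gas phase. On the card the middle eight tenths of the barriers run from 17.9 kcal/mol to 24.1 kcal/mol, around a median of 21.2 kcal/mol: that median is the estimate for this reaction. As an estimate for a member left out, the median of the others has a mean absolute error of 2.0 kcal/mol; for 49% of the members it lies within two kcal/mol. For this reaction the calculation gives a barrier of 17.8 kcal/mol. Against the card's middle eight tenths this barrier lies at the span's lower edge. The estimate missed by 3.4 kcal/mol, too high; that is larger than the card's mean error of 2.0 kcal/mol. At the saddle point, C3-C9 measures 2.16 Å to 2.31 Å in eight of ten of the card's reactions; the estimate, their median, is 2.28 Å, the calculated length 2.27 Å, 0.01 Å apart; O7-C8 measures 2.09 Å to 2.28 Å in eight of ten of the card's reactions; the estimate, their median, is 2.20 Å, the calculated length 2.19 Å, 0.01 Å apart. C3-C9 is the longer of the two forming bonds in the card's estimate and in the calculation alike. The saddle point is early, judged by how far the bond changes have come.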